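Seeing `C/N=C(/C)C(=O)NO` drawn next to `CC(=C=O)N(C)NO`, the forecaster thought at once of a nitrogen walking from one end of a three-atom chain to the other. The labelled equation is `C/[N:6]=[C:7](/C)[C:9](=[O:8])[NH:2]O>>C[N:6]([C:7](C)=[C:9]=[O:8])[NH:2]O`. As drawn, N2 carries a hydroxyl group and a hydrogen and is bonded to the carbonyl carbon C9. C9 is bonded to C7, and C7 is doubly bonded to N6, which bears a methyl group. In the product N2 sits on N6, so N2-N6 forms and N2-C9 breaks. On the product side C9 keeps only C7 and O8 as neighbours.

The forecaster reasoned that N2 would have to bridge C9 and N6 while C7 stands between them. It reasoned that the overlap at both partial bonds should be poor in such a four-atom arrangement, and that the climb should be costly even though the migrating nitrogen brings a lone pair. The forecaster argued that the new link between two nitrogens, each with a lone pair, should be weaker than the amide bond given up. It reasoned that the stabilisation of the amide would be sacrificed and that the cumulated product should be high in energy. The forecaster concluded that the transition state should lie late, with the nitrogen-nitrogen bond largely made and the carbon-nitrogen bond well stretched. From that the forecaster inferred a length for the forming bond that would be only a little beyond an ordinary single bond between two nitrogens, and a clearly elongated breaking bond. A barrier was guessed on the same reasoning.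

Now to the optimised saddle point, where the reacting atoms N2, C9, C7 and N6 form a ring of four atoms. It is a proper saddle point with a single imaginary frequency of 478i cm-1, and the path runs in one stage. The new bond comes up for inspection here. The product end of the path has N2-N6 at 1.40 Å at the product end of the path, and the saddle point has N2-N6 at 1.82 Å at the transition state. On this distance, the forecast of 1.85 Å for N2-N6 came out 0.03 Å too long, which counts as a hit. The amide bond is the other side of the ring. It starts as N2-C9 at 1.35 Å at the reactant end of the path, and the calculation finds N2-C9 at 1.56 Å at the transition state. The forecast of 1.95 Å for N2-C9 came out 0.39 Å too long.

Lengths say one thing about how far each bond has come; bond orders give another count. A word on definitions: by bond order is meant the Wiberg bond order in the IAO basis, by charge the IAO charge, at B3LYP-D3(BJ)/def2-SVP. By that count the saddle point shows N2-N6 with a bond order of 0.59 at the transition state and N2-C9 with a bond order of 0.78. Expressed as progress, N2-N6 stands at 55% of its change in bond order, while N2-C9 stands at 38% of its change in bond order. The motion along the imaginary mode can be split between the two bonds as well: N2-N6 makes up 94% of the stretching of the two forming and breaking bonds in the imaginary mode. For the pair as a whole, the two forming and breaking bonds have made 47% of their change in bond order on average at the transition state. As to where the saddle point sits along the path, the blind forecast that the transition state would be late does not hold: the saddle point is central.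

What remains is the question a chemist planning to use this step asks: how high is the climb? For the convention, energies are given in electronic energy at M06-2X/def2-TZVP//B3LYP-D3(BJ)/def2-SVP in the gas phase, unless something else is named, and a barrier is counted from the minimum at the reactant end of the path. The product end comes with a reaction energy of 38.4 kcal/mol in electronic energy between the minima at the two ends of the path at M06-2X/def2-TZVP//B3LYP-D3(BJ)/def2-SVP in the gas phase. The migration through the four-atom ring has a barrier in electronic energy above the minimum at the reactant end of the path at M06-2X/def2-TZVP//B3LYP-D3(BJ)/def2-SVP in the gas phase that comes to 77.4 kcal/mol. Set against that figure, the blind forecast of 46.0 kcal/mol for the barrier in electronic energy above the minimum at the reactant end of the path at M06-2X/def2-TZVP//B3LYP-D3(BJ)/def2-SVP in the gas phase came out 31.4 kcal/mol too low.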